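Faced with `[H]/[N:8]=[CH:9]\C.C=[CH:1][CH:3](C)[NH2:7]>>[H]/[N:7]=[CH:3]/C.C=[CH:1][CH:9](C)[NH2:8]`, the forecaster thought of one cyclic transfer between two molecules. Partner A is `C=CC(C)N`, which bears C1, C3, H7 and N7, and partner B is `[H]/[N:8]=[CH:9]\C`, which bears N8 and C9. Now read the labels with me. Each side of the arrow holds one amine with a carbon-carbon double bond and one imine with a methyl group on its carbon. C9-C1 forms and N8-H7 forms, while C1-C3 breaks and H7-N7 breaks. C3-N7 rises to a double bond and C9-N8 drops to a single bond. You can see H7 pass from one nitrogen to the other, and C1 pass from C3 to C9. Keep these six changes in view.

What would you guess for the look of the transition state? The forecaster reasoned that the two halves of the ring were nearly mirror images. It pictured a methyl group on C3 and another on C9, and it pictured a nitrogen-hydrogen bond broken on one side and formed on the other. The transition state should therefore sit near the middle of the path. C9-C1 and C1-C3 should have comparable lengths, and C1-C3 should be marginally the longer. And the height? The forecaster reasoned that a carbon-carbon bond and a nitrogen-hydrogen bond had to be partly broken in one step. It judged the partners simple and unactivated, and it expected a climb like that of other thermal ene-type transfers. It also thought the nitrogen lone pair and the methyl groups would give some stabilization.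

Now open the calculation. For all that comes, the level is M06-2X/def2-TZVP//B3LYP-D3(BJ)/def2-SVP in the gas phase and the energies are given in electronic energy, unless something else is named; a barrier is counted from the complex of the two partners. Where do the frontier orbitals stand before anything moves? The gap from the HOMO of partner A to the LUMO of partner B at B3LYP-D3(BJ)/def2-SVP, 6.4 eV, is smaller than the gap from the HOMO of partner B to the LUMO of partner A at B3LYP-D3(BJ)/def2-SVP, 7.3 eV.

How high is the climb? One figure to note is a barrier of 54.0 kcal/mol in electronic energy above the separated molecules at B3LYP-D3(BJ)/def2-SVP in the gas phase. The figure to hold on to is a barrier of 69.5 kcal/mol in electronic energy above the complex of the two partners at M06-2X/def2-TZVP//B3LYP-D3(BJ)/def2-SVP in the gas phase. The blind forecast of 32.0 kcal/mol for the barrier in electronic energy above the complex of the two partners at M06-2X/def2-TZVP//B3LYP-D3(BJ)/def2-SVP in the gas phase was 37.5 kcal/mol too low. How do the two partners share the distortion? The electronic distortion energy of partner B at B3LYP-D3(BJ)/def2-SVP in the gas phase, 19.1 kcal/mol, is smaller than that of partner A, 72.4 kcal/mol. Against it stands an electronic interaction energy of -37.6 kcal/mol between the two distorted partners at the transition state at B3LYP-D3(BJ)/def2-SVP in the gas phase.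

Now the carbon skeleton. Take the new carbon-carbon bond. The path ends with C9-C1 at 1.52 Å at the product end of the path. The optimised structure has C9-C1 at 1.94 Å at the transition state. The forecast of 2.14 Å for C9-C1 was 0.20 Å too long. Now the bond that goes. The path opens with C1-C3 at 1.52 Å at the reactant end of the path. The same optimised structure holds C1-C3 at 1.89 Å at the transition state. The forecast of 2.18 Å for C1-C3 was 0.29 Å too long.

And the hydrogen in transit? The computed geometry has H7-N7 at 1.33 Å and N8-H7 at 1.22 Å. What moves as the molecules cross the top? The structure has a single imaginary frequency of 1291i cm-1. Of the stretching of the four forming and breaking bonds in the imaginary mode, H7-N7 makes up 53%, and of the stretching of the four forming and breaking bonds in the imaginary mode, N8-H7 makes up 44%.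

By bond order is meant the Wiberg bond order in the IAO basis, by charge the IAO charge, at B3LYP-D3(BJ)/def2-SVP. What of the two nitrogens? On the side that gives up H7 you find -0.56 e on N7 at the reactant end of the path and -0.50 e on N7 at the transition state. On the side that takes it you find -0.41 e on N8 at the reactant end of the path and -0.47 e on N8 at the transition state.

How far has each bond come? C9-C1 has made 55% of its change in bond order, and C1-C3 has made 43% of its change in bond order. For the hydrogen, H7-N7 has made 57% of its change in bond order, and N8-H7 has made 56% of its change in bond order. On average the four forming and breaking bonds stand at 53% of their change in bond order. The blind forecast that the transition state would be central holds: the saddle point is central.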